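`C=[CH:9][CH:5](C)[C:7](C)=[O:4].N[OH:3]`

How far does the barrier of this step differ from one level of theory to another?

Let us begin with the ring of atoms in which the bonds change: at the saddle point the reacting atoms C5, C9, C7, O4, H3 and O3 form a ring of six atoms. Now look at the molecules that bring those atoms. In `C=[CH:9][CH:5](C)[C:7](C)=[O:4]`, C5 bears a vinyl group through C9 and is joined to the carbonyl carbon C7, which carries O4. The other molecule, `N[OH:3]`, brings O3 with H3 on it. Going round the ring, C5-C9 breaks and C7-C9 forms, so the vinyl group passes from C5 to C7. C5-O3 forms as well. H3-O3 breaks and O4-H3 forms, so the hydrogen passes from one oxygen to the other. C7-O4 drops to a single bond, and the product is `C=CC(C)(O)C(C)ON`.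

The saddle point and the minima on both sides were optimised at B3LYP-D3(BJ)/def2-SVP, and every other level here is a single point on those geometries. That leaves three questions for this one saddle point. What does the dispersion term do to the barrier? What does going to ωB97M-V/def2-TZVP do? And how high is the barrier at each level?

A word on the convention: the level is B3LYP-D3(BJ)/def2-SVP in the gas phase and the energies are given in electronic energy, unless something else is named; a barrier is counted from the separated molecules.

Take the dispersion term to begin with: at B3LYP-D3(BJ)/def2-SVP, in electronic energy, the D3(BJ) dispersion term lowers the barrier, counted from the separated molecules, by 5.0 kcal/mol. The second shift belongs to the other functional and basis set. In electronic energy in the gas phase, the change from B3LYP-D3(BJ)/def2-SVP to ωB97M-V/def2-TZVP//B3LYP-D3(BJ)/def2-SVP raises the barrier, counted from the separated molecules, by 6.2 kcal/mol.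

Now the barriers themselves, level by level: with the saddle point and the minima on both sides kept as optimised at B3LYP-D3(BJ)/def2-SVP, the barrier in electronic energy above the separated molecules in the gas phase comes to 56.6 kcal/mol at B3LYP-D3(BJ)/def2-SVP, 61.5 kcal/mol at B3LYP/def2-SVP and 62.7 kcal/mol at ωB97M-V/def2-TZVP.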